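I look at the groups on the alkyne carbons in this drawing: `[CH2:4]=[N+:1]=[N-:9].COC[C:3]#[C:2]C>>COC[C:3]1=[C:2](C)[N:9]=[N:1][CH2:4]1`. C2 carries a methyl group. C3 carries a methoxymethyl group. A methylene group stands between C3 and the oxygen. The partner in both members is `C=[N+]=[N-]`. The other member is `[CH2:4]=[N+:1]=[N-:9].CC[C:3]#[C:2]C>>CC[C:3]1=[C:2](C)[N:9]=[N:1][CH2:4]1`. There C2 again carries a methyl group, and C3 carries an ethyl group. That is the one change. It sits directly on C3, an atom that gains a bond. Two bonds form: C4-C3 and N9-C2. C4-N1 drops to a single bond, and C2-C3 drops from a triple to a double bond. A ring of five atoms closes.

What would one expect from the structures alone? The forecaster reasoned that diazomethane would act as a nucleophilic dipole. It reasoned that a lower unoccupied orbital on the alkyne should then mean a lower barrier. The forecaster thought the ethyl group would be a weak donor. It thought the oxygen of the methoxymethyl group would withdraw mildly through the bonds. The forecaster expected that pull to bring the unoccupied orbital down a little. The forecaster thought a weak contact between the carbon end of the dipole and the ether oxygen might help the methoxymethyl member further. The forecaster expected the methoxymethyl member to have the lower barrier, and it guessed a size for the gap.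

Unless something else is named, barriers are counted from the separated molecules and given in electronic energy, in the gas phase, at ωB97M-V/def2-TZVP//B3LYP-D3(BJ)/def2-SVP. The blind forecast that the methoxymethyl member would have the lower barrier holds: the barrier in electronic energy above the separated molecules at ωB97M-V/def2-TZVP//B3LYP-D3(BJ)/def2-SVP in the gas phase for the methoxymethyl member, 16.4 kcal/mol, is lower than that for the ethyl member, 19.5 kcal/mol. As to the size of that gap, the blind forecast of 1.2 kcal/mol for the gap by which the methoxymethyl member would lie below the other, both barriers taken in electronic energy above the separated molecules at ωB97M-V/def2-TZVP//B3LYP-D3(BJ)/def2-SVP in the gas phase, came out 1.9 kcal/mol too small, which counts as a hit. With the group on C3 as the one change, the barrier in electronic energy above the separated molecules at ωB97M-V/def2-TZVP//B3LYP-D3(BJ)/def2-SVP in the gas phase of the methoxymethyl member lies 3.1 kcal/mol below that of the ethyl member.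

Now each transition state. I want to see what the group on C3 has done there. Charges are IAO charges and bond orders are Wiberg bond orders in the IAO basis, at B3LYP-D3(BJ)/def2-SVP. The transition state is early in both members. I take C4-C3, then N9-C2, then the charges. The two members are about the same in the share of its change in bond order that C4-C3 has made, the share of its change in bond order that N9-C2 has made, the charge on C4, the charge on N9 and the charge on C2, all at the transition state. One reacting atom remains, C3, the atom with the group. The charge on C3 at the transition state of the methoxymethyl member, -0.12 e, is more negative than that at the transition state of the ethyl member, -0.08 e.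

Where does the step end? The reaction energy in electronic energy between the separate, relaxed molecules of the two sides at ωB97M-V/def2-TZVP//B3LYP-D3(BJ)/def2-SVP in the gas phase for the methoxymethyl member, -57.3 kcal/mol, is lower than that for the ethyl member, -55.7 kcal/mol.

I close by setting the two barriers side by side once more. The barrier in electronic energy above the separated molecules at B3LYP-D3(BJ)/def2-SVP in the gas phase for the ethyl member, 16.2 kcal/mol, is higher than that for the methoxymethyl member, 12.6 kcal/mol.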